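`C[C:4](=[CH2:6])[C:5](F)=[CH2:9].C[CH:3]=[O:1]>>C[C:4]1=[C:5](F)[CH2:9][O:1][C@H:3](C)[CH2:6]1`

`C[C:4](=[CH2:6])[C:5](F)=[CH2:9].COC(=O)[CH:3]=[O:1]>>COC(=O)[C@H:3]1[CH2:6][C:4](C)=[C:5](F)[CH2:9][O:1]1`

As drawn, from left to right, either reaction is a hetero-Diels-Alder reaction of a diene with a heterodienophile.

The single change between the two structures stands on C3: the methyl member carries a methyl group there, the methoxycarbonyl member a methoxycarbonyl group. Everything else in the drawings is shared. The diene in both members is a chain of four carbons, C6, C4, C5 and C9 in sequence, with double bonds at C6-C4 and C5-C9. C4 bears a methyl group and C5 a fluorine atom; C6 and C9 are the methylene ends. The heterodienophile has its double bond between C3 and O1: in the methyl member it is acetaldehyde, in the methoxycarbonyl member methyl glyoxylate, whose aldehyde carbon C3 is joined to the ester carbon. Two bonds form in each reaction, C6-C3 and C9-O1, and none breaks. C3-O1, C6-C4 and C5-C9 each drop to a single bond, and C4-C5 rises to a double bond. The varied group thus sits directly on an atom that gains a bond, C3 being one end of C6-C3. Each product is a dihydropyran, a ring of six atoms in the sequence O1, C3, C6, C4, C5, C9.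

The barriers are told in electronic energy, in the gas phase; both members' barriers are counted from the separated molecules; the geometries come from B3LYP-D3(BJ)/def2-SVP for both levels; gaps of 1.0 kcal/mol or less are left uncalled. The members are compared by their exo transition states, and the endo ones are left out.

The methyl member comes to a barrier of 24.2 kcal/mol at B3LYP-D3(BJ)/def2-SVP, the methoxycarbonyl member to one of 14.3 kcal/mol: the two lie 9.9 kcal/mol apart, and the methoxycarbonyl member has the lower barrier.

The methyl member's barrier stands at 27.5 kcal/mol and the methoxycarbonyl member's at 17.6 kcal/mol at B3LYP-D3(BJ)/def2-TZVP; the gap is 9.9 kcal/mol, and the lower barrier is the methoxycarbonyl member's.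

With the change of level the methyl member's barrier moves by +3.3 kcal/mol and the methoxycarbonyl member's by +3.3 kcal/mol: taken as the methoxycarbonyl member's barrier less the methyl member's, the gap is -9.9 kcal/mol before the change and after, no move to the tenth.

For the 509 pairs counted in this class, which 516 reactions make up, the sizes of the moves have these medians: 3.8 kcal/mol for a barrier, 0.3 kcal/mol for a gap; for eight of ten gaps the move is 0.9 kcal/mol or less; counted over the 357 pairs whose gap is called at B3LYP-D3(BJ)/def2-SVP: the same order at B3LYP-D3(BJ)/def2-TZVP in 334, the other order in 1, too close to call in 22; this pair is among those counted.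

With a further pair of the class in view, the estimate of the gap at B3LYP-D3(BJ)/def2-TZVP is the gap at B3LYP-D3(BJ)/def2-SVP, to within 0.9 kcal/mol in eight cases of ten; against a gap's 0.3 kcal/mol, a barrier's own median move is 3.8 kcal/mol: twice as much or more; how true either level is lies outside these numbers.

This pair's own move of the gap, 0.0 kcal/mol, lies within the 0.9 kcal/mol of eight in ten; the pair's order holds: the methoxycarbonyl member has the lower barrier at B3LYP-D3(BJ)/def2-SVP and at B3LYP-D3(BJ)/def2-TZVP.

How often such an estimate holds was counted on some computed cases of the class; for further cases it may hold less often.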